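As drawn, the fluoro reaction is `F[C:8]([CH:7]=[CH2:3])=[CH2:9].Fc1ccc(C[CH:2]=[O:6])cc1>>Fc1ccc(C[C@@H:2]2[CH2:9][C:8](F)=[CH:7][CH2:3][O:6]2)cc1` and the methyl reaction is `C[C:8]([CH:7]=[CH2:3])=[CH2:9].Fc1ccc(C[CH:2]=[O:6])cc1>>C[C:8]1=[CH:7][CH2:3][O:6][C@@H:2](Cc2ccc(F)cc2)[CH2:9]1`. The one difference is the group on C8: a fluorine in one reaction, a methyl group in the other. C8 forms no new bond itself, but it stands next to C9, and C9 bonds to the aldehyde carbon C2. C3, at the other end of the diene, bonds to the aldehyde oxygen O6. Two bonds form, C9-C2 and C3-O6, and a six-membered ring closes. C8-C7 rises to a double bond. C9-C8 drops to a single bond, C7-C3 drops to a single bond and C2-O6 drops to a single bond.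

From these drawings one would expect the aldehyde to be the electron-poor partner and the diene the electron-rich one. The forecaster reasoned that a methyl group on C8 would raise the diene's donor orbital and help carry positive charge at C8. The forecaster argued that fluorine on C8 would give some of the same help through its lone pairs, but that its inductive pull would make the diene a poorer donor. The forecaster judged that this pull should outweigh the help. The forecaster expected the methyl member to have the lower barrier and put a definite size on the gap.

The level is ωB97M-V/def2-TZVP//B3LYP-D3(BJ)/def2-SVP in the gas phase, the energies are given in electronic energy and a barrier is counted from the separated molecules, unless something else is named. On the direction of the effect, the blind forecast that the methyl member would have the lower barrier does not hold: the barrier in electronic energy above the separated molecules at ωB97M-V/def2-TZVP//B3LYP-D3(BJ)/def2-SVP in the gas phase for the fluoro member, 22.5 kcal/mol, is lower than that for the methyl member, 24.6 kcal/mol. The size of the gap comes next: the blind forecast of 2.0 kcal/mol for the gap by which the methyl member would lie below the other, both barriers taken in electronic energy above the separated molecules at ωB97M-V/def2-TZVP//B3LYP-D3(BJ)/def2-SVP in the gas phase, came out 4.1 kcal/mol too large. Across the exchange of groups on C8, the barrier in electronic energy above the separated molecules at ωB97M-V/def2-TZVP//B3LYP-D3(BJ)/def2-SVP in the gas phase of the fluoro member lies 2.1 kcal/mol below that of the methyl member.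

Now the transition states. Each member's transition state is endo, with the reacting atoms in a ring of six atoms. The group stands next to C9. The bond to ask about now is C9-C2. The fluoro member shows C9-C2 at 2.05 Å and C3-O6 at 2.02 Å at the transition state of the fluoro member, and the methyl member shows C9-C2 at 2.03 Å and C3-O6 at 2.07 Å at the transition state of the methyl member. By bond order is meant the Wiberg bond order in the IAO basis, at B3LYP-D3(BJ)/def2-SVP. The two members are about the same in the C9-C2 distance, the share of its change in bond order that C9-C2 has made and the share of its change in bond order that C3-O6 has made, all at the transition state.

The other new bond lies at the opposite end of the diene from the group on C8. For that bond, C3-O6 at the transition state of the methyl member, 2.07 Å, is longer than that bond at the transition state of the fluoro member, 2.02 Å. As for the position along the path, the transition state is central in both members.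

The products are `FC1=CCO[C@H](Cc2ccc(F)cc2)C1` and `CC1=CCO[C@@H](Cc2ccc(F)cc2)C1`. At that end of the step, the reaction energy in electronic energy between the separate, relaxed molecules of the two sides at ωB97M-V/def2-TZVP//B3LYP-D3(BJ)/def2-SVP in the gas phase for the methyl member, -29.2 kcal/mol, and that for the fluoro member, -28.5 kcal/mol, are about the same. One further comparison of barriers: the barrier in electronic energy above the separated molecules at B3LYP-D3(BJ)/def2-SVP in the gas phase for the methyl member, 18.7 kcal/mol, is higher than that for the fluoro member, 16.5 kcal/mol.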